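Let us start with what is drawn on the board. The reactant is `C[C:9]1=[N:3][N:5]=[C:6](N)[C:2]1=O`, a ring of five atoms: C9, N3, N5, C6 and C2. C9 carries a methyl group, C6 carries an amino group, and C2 is the carbonyl carbon, sitting between C9 and C6. The two nitrogens are neighbours in the ring. The product, `C[C-:9]=[N+:3]=[N:5][C:6](N)=[C:2]=O`, is an open chain. We draw a formal negative charge on C9 and a formal positive charge on N3, and at the other end C2 stands between C6 and the oxygen with a double bond on each side.

Which bonds must change? C2-C9 breaks, and nothing new is made. C2-C6 and N3-N5 rise to double bonds, and C6-N5 drops to a single bond. The reacting atoms are the five ring atoms themselves.

What would one expect from the structures alone? The forecaster reasoned that a closed conjugated ring with a strong carbon-carbon bond would open into two reactive cumulated units, so the product should lie above the reactant. The forecaster concluded that the transition state should therefore look like the product, with the breaking bond already long. The forecaster argued that the electrons would reorganize continuously as the one bond stretches, so the path should have no second event along the way. For the height, the forecaster thought that the forming cumulated units and the amino group would pay back part of the cost of the cleavage.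

Now we walk the path, and we need conventions. For the energies, unless something else is named, an energy here is an electronic energy at B3LYP-D3(BJ)/def2-SVP in the gas phase, and a barrier is counted from the minimum at the reactant end of the path. For the bonds, the bond orders are of Wiberg's kind, in the IAO basis.

We watch the distance between the carbonyl carbon and the methyl-bearing carbon. At the start of the stretch, 1% into the stretch of the path in which the bonds change, the electronic energy at B3LYP-D3(BJ)/def2-SVP in the gas phase stands at 9.7 kcal/mol above the minimum at the reactant end of the path; C2-C9 is 1.60 Å long (bond order 0.92).

Next we go to the far end of the stretch and look at the same pair of atoms. There, 99% into that stretch the energy stands at 62.0 kcal/mol; C2-C9 is 2.78 Å long (bond order 0.11).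

Where on this stretch is the saddle point? The calculation says that the transition state lies at 85% of the stretch of the path in which the bonds change. On its position: the blind forecast that the transition state would be late holds: judged by how far the bond changes have come, the transition state is late. On the shape of the path: the forecast that the path would run in one stage holds: the path has a single stage.

How high is the top? The calculation gives a 63.0 kcal/mol barrier in electronic energy above the minimum at the reactant end of the path at B3LYP-D3(BJ)/def2-SVP in the gas phase. On the same geometries, the second method gives a 72.1 kcal/mol barrier in electronic energy above the minimum at the reactant end of the path at ωB97M-V/def2-TZVP//B3LYP-D3(BJ)/def2-SVP in the gas phase. On the height: the blind forecast of 42.0 kcal/mol for the barrier in electronic energy above the minimum at the reactant end of the path at B3LYP-D3(BJ)/def2-SVP in the gas phase came out 21.0 kcal/mol too low.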